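Problem. The reaction is `C[CH2:5][CH2:7][CH:2](ON)[CH:1]=O>>C[CH2:5][CH:1]=O.NO[CH:2]=[CH2:7]`. How high is the barrier, and which of C5-C7 and C5-C1 is further along at the transition state? Unless something else is named, an energy here is an electronic energy at B3LYP-D3/TZVP in the gas phase, and a barrier is counted from the reactant as the data set optimised it on its own. The RGD1 data set gives the energies, at B3LYP-D3/TZVP; ours, on the set's geometries, are the bond orders and charges, at B3LYP-D3(BJ)/def2-SVP; the set assigned the saddle point to this reaction with a trained classifier, and it reports no path followed from it at a DFT level.

I begin with the reactant, `C[CH2:5][CH2:7][CH:2](ON)[CH:1]=O`. It is one chain. C5 is a methylene group that carries the terminal methyl group. C5 is bonded to C7, C7 to C2, and C2 to C1. C2 also holds the oxygen of the aminooxy group. C1 is the aldehyde carbon.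

Now the products. In `C[CH2:5][CH:1]=O` I find C5 bonded directly to C1. That bond is absent in the reactant, so C5-C1 forms. In `NO[CH:2]=[CH2:7]` I find only C2 and C7 of the four, joined by a double bond. So C5-C7 breaks, C1-C2 breaks, and C2-C7 rises to a double bond. I commit to that list: one bond made, two lost, one raised in order.

What shape must the saddle point have? The four atoms C5, C7, C2 and C1 are all that react, and each changing bond joins two of them. They close a ring of four atoms. No hydrogen changes its place.

How do the distances in that ring look? The calculation gives lengths of 1.99 Å for C5-C1 and 2.32 Å for C5-C7 and 1.72 Å for C1-C2 at the transition state.

Distances alone do not say how much of its change each bond has made. I need bond orders. By bond order is meant the Wiberg bond order in the IAO basis, by charge the IAO charge, at B3LYP-D3(BJ)/def2-SVP on the data set's geometries. On the bond that breaks at C5 the calculation gives this share: C5-C7 has made 72% of its change in bond order at the transition state. On the bond that forms at the same carbon: C5-C1 has made 49% of its change in bond order. And on the other breaking bond: C1-C2 has made 34% of its change in bond order. Which of the two bonds at C5 has come further, then? C5-C7 is further along than C5-C1 at the transition state. How even is the whole change? The calculation gives a synchronicity of 0.80 at the transition state.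

Where does the saddle point stand between the two sides? By the calculation, the saddle point is central.

Now the height. For this four-membered arrangement the calculation gives a barrier in electronic energy at B3LYP-D3/TZVP in the gas phase (above the reactant as the data set optimised it on its own) that comes to 87.5 kcal/mol.

What do the two products cost? The calculation gives a reaction energy in electronic energy at B3LYP-D3/TZVP in the gas phase (between the molecules of the two sides, each as the data set optimised it on its own) that comes to 14.4 kcal/mol.

And the way back? There the calculation gives a reverse barrier in electronic energy at B3LYP-D3/TZVP in the gas phase (above the separate products, each as the data set optimised it on its own) that comes to 73.1 kcal/mol.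

Answer: a barrier of 87.5 kcal/mol in electronic energy at B3LYP-D3/TZVP in the gas phase (above the reactant as the data set optimised it on its own); C5-C7 further along than C5-C1 at the transition state.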